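Step to work through: `O=[N+]([O-])c1ccc([C:4]#[N+:3][CH2-:8])cc1.C[N:5]=[CH2:1]>>C[N:5]1[CH2:8][N:3]=[C:4](c2ccc([N+](=O)[O-])cc2)[CH2:1]1`. Reading the drawing, C4 carries the phenyl ring, which has a nitro group para to C4, and C4 sits on a triple bond to N3. N3 bears a formal plus charge, and its other neighbour, C8, is a methylene end with a formal minus charge. In the other molecule, C1 is a plain methylene end, double-bonded to N5, and N5 carries the methyl group. Partner A is `[CH2-:8][N+:3]#[C:4]c1ccc([N+](=O)[O-])cc1`, which bears N3, C4 and C8, and partner B is `[CH2:1]=[N:5]C`, which bears C1 and N5. The step drawn here, read from left to right, is a 1,3-dipolar cycloaddition of a nitrile ylide to an imine.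

Two bonds form, C4-C1 and C8-N5. So the methylene end of partner A meets the nitrogen of partner B, and the aryl-bearing carbon meets the methylene end of partner B. C1-N5 drops to a single bond, and N3-C4 drops from a triple to a double bond. The product has a five-membered ring, and the phenyl ring and the methyl group stay as drawn. Open questions: how long are the two new bonds at the transition state, and does one run ahead of the other? Which partner gives electrons? What does it cost to bend each partner into shape? How high is the barrier, and where does the step end?

The optimised saddle point has a single imaginary frequency of 313i cm-1, and there the calculation finds 2.35 Å for C4-C1 and 2.34 Å for C8-N5 at the transition state. In the product the new ring bonds stand at a C4-C1 distance of 1.52 Å at the product end of the path and a C8-N5 distance of 1.46 Å.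

How far has each bond come? The charges are IAO charges and the bond orders are of Wiberg's kind, in the IAO basis, at B3LYP-D3(BJ)/def2-SVP. The saddle point has a C4-C1 bond order of 0.27 at the transition state and a C8-N5 bond order of 0.23. On average the two forming bonds stand at 25% of their change in bond order. At the transition state, C4-C1 and C8-N5 are about equally far along. The bonds already present in the two partners stand at a C1-N5 bond order of 1.71 at the transition state and a C8-N3 bond order of 1.51. The transition state is early, and along the path the bonds change in one stage.

Now the electrons. Partner A has given up 0.11 e of charge at the transition state, and partner B has taken up 0.11 e of charge at the transition state. Atom by atom, C8 holds -0.27 e on C8 at the reactant end of the path and -0.15 e on C8 at the transition state. N5 holds -0.25 e on N5 at the reactant end of the path and -0.30 e on N5 at the transition state. Which frontier orbital pair lies closer? The gap from the HOMO of partner B to the LUMO of partner A at B3LYP-D3(BJ)/def2-SVP, 4.2 eV, is smaller than the gap from the HOMO of partner A to the LUMO of partner B at B3LYP-D3(BJ)/def2-SVP, 5.7 eV.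

Next, the cost of bending the partners. Energies are given in free energy (harmonic, 1 M) at ωB97M-V/def2-TZVP//B3LYP-D3(BJ)/def2-SVP in the gas phase, unless something else is named, and a barrier is counted from the separated molecules. The 11.9 kcal/mol of electronic energy to distort partner A, the 4.3 kcal/mol of electronic energy to distort partner B and the electronic interaction energy of -13.2 kcal/mol between them add up to the barrier of 3.0 kcal/mol in electronic energy above the separated molecules at B3LYP-D3(BJ)/def2-SVP in the gas phase.

How high is the climb in free energy? The computed step has a barrier in free energy (harmonic, 1 M) above the separated molecules at ωB97M-V/def2-TZVP//B3LYP-D3(BJ)/def2-SVP in the gas phase that comes to 16.2 kcal/mol. Where does the step end? The calculation gives a reaction energy in free energy (harmonic, 1 M) between the separate, relaxed molecules of the two sides at ωB97M-V/def2-TZVP//B3LYP-D3(BJ)/def2-SVP in the gas phase that comes to -53.1 kcal/mol.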